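`CC[S@@:5]([CH2:7][CH3:3])=[N:1]S(=O)(=O)c1ccoc1`

Which of the bonds H3-N1, H3-C3 and C7-S5 are made and which are broken in `CC[S@@:5]([CH2:7][CH3:3])=[N:1]S(=O)(=O)c1ccoc1>>[CH2:3]=[CH2:7].CC[S:5][NH:1]S(=O)(=O)c1ccoc1`?

The step drawn here, read from left to right, is a syn elimination of a sulfilimine over five centres, the nitrogen taking the beta hydrogen, giving an alkene and a sulfenamide.

What sits at the reacting atoms? S5 carries two ethyl groups and N1, and the bond from S5 to N1 is drawn double. In one ethyl group, C7 is the methylene carbon on S5 and C3 is the methyl carbon that bears H3. N1 carries a sulfonyl group, whose sulfur has two oxygens and a furan ring. That ring has five atoms and is bonded through the carbon once removed from the ring oxygen.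

Which bonds change? H3 passes from C3 to N1: H3-C3 breaks and H3-N1 forms. C7-S5 breaks as well, and C3-C7 rises to a double bond.

What comes out? One product is ethene, made of C3 and C7 with their hydrogens. The other is the sulfenamide, in which S5 bears one ethyl group and a single bond to N1, and N1 bears the former H3 and the sulfonyl group.

Each barrier stands above the reactant at its lowest located minimum; the geometries are those optimised in the gas phase, and a solvent model enters by single-point energies on them; every barrier here is an electronic energy at B3LYP-D3(BJ)/def2-SVP.

For this step the calculation gives a barrier of 23.4 kcal/mol in the gas phase and of 25.6 kcal/mol in a conductor-like polarizable continuum model of toluene, and the shift is +2.2 kcal/mol.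

With 75 steps of this class counted, the shift of the barrier has +1.7 kcal/mol as its median and +0.7 kcal/mol to +2.5 kcal/mol as the span of eight in ten; this step, itself counted, lies within that span.

When a further step of the class is taken up, the class's rule gives that step's barrier in the conductor-like model of toluene as the one in the gas phase plus 1.7 kcal/mol; the margin on that is 1.0 kcal/mol, the farthest that the span runs from its median; such a margin leaves the continuum model's own error aside; at 1.0 kcal/mol the margin is over half of the median's 1.7 kcal/mol: the rule says which way the barrier shifts rather than how far.

With this step's own numbers the rule reads 23.4 kcal/mol plus 1.7 kcal/mol, or 25.1 kcal/mol; the calculation in the conductor-like model of toluene gives 25.6 kcal/mol, a distance of 0.5 kcal/mol, inside the margin; without the 1.7 kcal/mol of the rule the gap is 2.2 kcal/mol. B3LYP-D3(BJ)/def2-SVP puts this step's gas-phase barrier too low: on the same geometries ωB97M-V/def2-TZVP gives 35.3 kcal/mol.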